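Which groups sit on the reacting atoms of `O=[C:8]=[C:9](Cl)Cl.CC[C:1]#[C:3]CC(=O)OC>>CC[C:1]1=[C:3](CC(=O)OC)[C:9](Cl)(Cl)[C:8]1=O`? The ketene carries two chlorine atoms on C9, and its other reacting carbon, C8, is double-bonded to C9 and to the oxygen. The alkyne has C1 and C3 as its two triple-bonded carbons. C1 bears an ethyl group. C3 bears a methylene group, which links it to the methyl ester group.

The step drawn here, read from left to right, is a [2+2] cycloaddition of a ketene with an alkyne to a cyclobutenone.

Which bonds change, and between which atoms? C9 of the ketene joins C3 of the alkyne, and the new bond C9-C3 forms. C8 joins C1, and the new bond C8-C1 forms. C9-C8, a double bond in the ketene, drops to a single bond. C1-C3, a triple bond in the alkyne, stands as a double bond in the product.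

What is new in the product? It holds a four-membered ring of carbon atoms. C8 is now a ring carbonyl carbon, C9 a ring carbon with four single bonds, and the ethyl group and the ester side chain stand on the ring's double bond.

On geometries from B3LYP-D3(BJ)/def2-SVP throughout: electronic energies in the gas phase, with barriers from the separated molecules.

This step's barrier reads 12.5 kcal/mol at M06-2X/def2-TZVP and 11.8 kcal/mol at ωB97M-V/def2-TZVP, a move by -0.7 kcal/mol. In its class, 102 steps computed alike, the same change comes to -0.8 kcal/mol in the median and to between -1.5 kcal/mol and 0.0 kcal/mol in eight of ten: this step lies inside that span.

The barrier at ωB97M-V/def2-TZVP of a next step computed alike is estimated by its barrier at M06-2X/def2-TZVP with the class's median added, give or take 0.8 kcal/mol: in the class itself that held for eight of ten or more of the steps. By themselves this step's two barriers differ by 0.7 kcal/mol; the class's median added gives a sum of 11.7 kcal/mol, 0.1 kcal/mol away: within the allowance. The 102 steps counted do not include this step.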